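`[N-:8]=[N+:3]=[O:1].COC(=O)[C:9](NC(C)=O)=[CH2:4]`

The alkene carbon C9 carries an ester group and an acetamido group, while C4 at the other end of the double bond is a methylene end. The nitrous oxide chain ends in N8 on one side and O1 on the other, with N3 in the middle. The step is drawn as `[N-:8]=[N+:3]=[O:1].COC(=O)[C:9](NC(C)=O)=[CH2:4]>>COC(=O)[C@:9]1(NC(C)=O)[N:8]=[N:3][O:1][CH2:4]1`. The step drawn here, read from left to right, is a 1,3-dipolar cycloaddition of nitrous oxide to an alkene. Two bonds form, O1-C4 and N8-C9, and the product holds a five-membered ring of O1, N3, N8, C9 and C4. C4-C9 drops to a single bond, and O1-N3 drops to a single bond.

From the structures one would expect nitrous oxide to be a reluctant dipole. The forecaster reasoned that its frame must bend considerably to reach the transition state. The forecaster argued that this distortion cost would dominate the barrier. It expected the ester and acetamido pair on C9 to polarize the double bond and to reduce the barrier slightly. For the overall energy, the forecaster reasoned that two new sigma bonds replace two pi bonds. It expected that gain to be offset by the weak oxygen-nitrogen single bond of the ring and by the lost conjugation of the alkene. The forecaster concluded that the step should be only moderately downhill.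

How high is the saddle point, and from where is it counted? Barriers are counted from the separated molecules; unless something else is named they are given in electronic energy, in the gas phase, at ωB97M-V/def2-TZVP//B3LYP-D3(BJ)/def2-SVP. The calculation puts the saddle point at a barrier of 30.8 kcal/mol in electronic energy above the separated molecules at ωB97M-V/def2-TZVP//B3LYP-D3(BJ)/def2-SVP in the gas phase. The blind forecast of 29.0 kcal/mol for the barrier in electronic energy above the separated molecules at ωB97M-V/def2-TZVP//B3LYP-D3(BJ)/def2-SVP in the gas phase was 1.8 kcal/mol too low, which counts as a hit.

Zero-point energy is the vibrational energy that a molecule retains even in its lowest vibrational state. With that term included, the count comes to a barrier of 31.4 kcal/mol in electronic energy with zero-point energy above the separated molecules at ωB97M-V/def2-TZVP//B3LYP-D3(BJ)/def2-SVP in the gas phase. Enthalpy brings a barrier of 30.6 kcal/mol in enthalpy above the separated molecules at ωB97M-V/def2-TZVP//B3LYP-D3(BJ)/def2-SVP in the gas phase. The harmonic free energy then yields a barrier of 43.2 kcal/mol in free energy (harmonic, 1 atm) above the separated molecules at ωB97M-V/def2-TZVP//B3LYP-D3(BJ)/def2-SVP in the gas phase. The treatment of low modes after Grimme yields a barrier of 43.0 kcal/mol in free energy (low modes after Grimme, 1 atm) above the separated molecules at ωB97M-V/def2-TZVP//B3LYP-D3(BJ)/def2-SVP in the gas phase. A change of standard state brings a barrier of 41.3 kcal/mol in free energy (harmonic, 1 M) above the separated molecules at ωB97M-V/def2-TZVP//B3LYP-D3(BJ)/def2-SVP in the gas phase. With both changes in place, the entry is a barrier of 41.1 kcal/mol in free energy (low modes after Grimme, 1 M) above the separated molecules at ωB97M-V/def2-TZVP//B3LYP-D3(BJ)/def2-SVP in the gas phase.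

All of these barriers are counted from the separated molecules. The complex of the two partners offers a second starting point. From that complex, the saddle point carries a barrier of 34.6 kcal/mol in electronic energy above the complex of the two partners at ωB97M-V/def2-TZVP//B3LYP-D3(BJ)/def2-SVP in the gas phase. The same complex, in free energy, yields a barrier of 37.5 kcal/mol in free energy (harmonic, 1 M) above the complex of the two partners at ωB97M-V/def2-TZVP//B3LYP-D3(BJ)/def2-SVP in the gas phase.

Where does the step lead? The step has a -5.0 kcal/mol reaction energy in electronic energy between the separate, relaxed molecules of the two sides at ωB97M-V/def2-TZVP//B3LYP-D3(BJ)/def2-SVP in the gas phase. The blind forecast of -13.0 kcal/mol for the reaction energy in electronic energy between the separate, relaxed molecules of the two sides at ωB97M-V/def2-TZVP//B3LYP-D3(BJ)/def2-SVP in the gas phase was 8.0 kcal/mol too low. The path has a -1.2 kcal/mol reaction energy in electronic energy between the minima at the two ends of the path at ωB97M-V/def2-TZVP//B3LYP-D3(BJ)/def2-SVP in the gas phase. The same path shows a 6.4 kcal/mol reaction energy in electronic energy between the minima at the two ends of the path at B3LYP-D3(BJ)/def2-SVP in the gas phase.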